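Start with the drawing: `COc1ccc([C:8]#[N+:7][CH2-:2])cc1.CO[CH:4]=[CH2:9]>>COc1ccc([C:8]2=[N:7][CH2:2][C@@H:4](OC)[CH2:9]2)cc1`. The step drawn here, read from left to right, is a 1,3-dipolar cycloaddition of a nitrile ylide to an alkene.

On the ylide, C8 carries a para-methoxyphenyl ring and is triple-bonded to N7, the atom with the formal plus charge. N7 is joined to C2, a methylene end with the formal minus charge. The alkene partner is methyl vinyl ether: C4 carries a methoxy group and one hydrogen, and C9 is a methylene end with no substituent. Note to self: there are two methoxy groups in this reaction, one on each partner. The one on the aryl ring stands para to C8, and the other is attached directly to C4.

Two bonds form: C8-C9 and C2-C4. This pairing joins the aryl-bearing carbon of the ylide to the methylene end of the alkene, and the negatively charged methylene end of the ylide to the methoxy-bearing carbon. C9-C4 drops to a single bond. The carbon-nitrogen triple bond of the ylide is drawn as a double bond in the product, and the product carries no formal charges. The new ring has five members, one nitrogen and four carbons, and it contains that double bond as a cyclic imine. C4 in the product has four different substituents: hydrogen, the methoxy group, C2 and C9. It is drawn with one specific configuration.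

Every structure stays as optimised in the gas phase; a solvent model changes the energy alone; every barrier here is an electronic energy at B3LYP-D3(BJ)/def2-SVP; every barrier is taken from the separated molecules. From the gas phase to a conductor-like polarizable continuum model of acetonitrile this step's barrier goes from 8.2 kcal/mol to 10.0 kcal/mol, and the shift is +1.8 kcal/mol. Taking the 166 counted steps of the class together, this change of medium moves the barrier by +1.8 kcal/mol in the median; +0.8 kcal/mol to +2.7 kcal/mol covers eight of ten steps; this step is one of the counted; it lies within that span. For a further step that belongs to this class, to get the barrier in the conductor-like model of acetonitrile, add 1.8 kcal/mol to the one in the gas phase, the margin being 1.0 kcal/mol, the farthest that the span runs from its median; the margin is on the shift alone, not on how true the continuum model is; with 1.0 kcal/mol of margin on 1.8 kcal/mol, eight cases of ten share the sign of the shift, while its size runs from +0.8 kcal/mol to +2.7 kcal/mol. Put to this step, the rule gives 8.2 kcal/mol plus 1.8 kcal/mol, or 10.0 kcal/mol: to the tenth the barrier computed in the conductor-like model of acetonitrile; without the 1.8 kcal/mol of the rule the gap is 1.8 kcal/mol.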